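Start with what the drawing alone allows. In `C[CH:4](C)[Br:8]` the carbon C4 carries two methyl groups, one hydrogen and the bromine Br8. The other partner, `[SH-:5]`, is a sulfur atom S5 with one hydrogen and a formal negative charge. The products are `C[CH:4](C)[SH:5]` and `[Br-:8]`: the sulfur now sits on C4, and the bromine has left with the negative charge. Two bonds change, then. S5-C4 forms. C4-Br8 breaks. Nothing else in the skeleton is touched; both methyl groups remain on C4 throughout.

That much is bookkeeping, and a sceptic asks what it leaves open. Do the two bonds change in one passage over one summit? Where in that passage does the summit lie? Which of the two bonds has come further at any given place? How high is the climb, and how does that height depend on the method that is asked?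

Each of these needs a yardstick to be fixed beforehand. For how far a bond has come, bond orders are Wiberg bond orders in the IAO basis. For energies, what follows is electronic energy at B3LYP-D3(BJ)/ma-def2-SVP (with p functions on hydrogen) in a conductor-like polarizable continuum model of acetonitrile wherever nothing else is named, with each barrier counted from the complex of the two partners; the geometries were optimised in that medium too.

On the shape of the passage, the path has a single stage. This leaves a single summit to locate, and the way to locate it is to walk from the reactant end and look at both distances around C4 at each stop.

Take a stop on the rising side. What has to be known there is how close the sulfur stands to C4, how long the bond to bromine has become, and what this arrangement costs. In the computed path, at 24% of the stretch of the path in which the bonds change the electronic energy at B3LYP-D3(BJ)/ma-def2-SVP (with p functions on hydrogen) in a conductor-like polarizable continuum model of acetonitrile is 10.9 kcal/mol above the complex of the two partners, with S5-C4 at 3.05 Å (bond order 0.11), C4-Br8 at 2.41 Å (0.62).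

The next thing to know is where the top is. According to the calculation, the transition state lies at 41% of the stretch of the path in which the bonds change.

Now a stop beyond the summit, on the product side. The same three things are worth asking again: the distance from S5 to C4, the distance from C4 to Br8, and the energy. There, at 73% of the stretch of the path in which the bonds change the electronic energy at B3LYP-D3(BJ)/ma-def2-SVP (with p functions on hydrogen) in a conductor-like polarizable continuum model of acetonitrile is 3.9 kcal/mol above the complex of the two partners, with S5-C4 at 2.44 Å (bond order 0.70), C4-Br8 at 2.94 Å (0.08).

Two stops give two snapshots, and the question of sequence deserves its own answer drawn from the whole passage. As for the sequence, along the path S5-C4 lags behind C4-Br8.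

What remains is the height of the summit itself. The path's own method yields a barrier in electronic energy above the complex of the two partners at B3LYP-D3(BJ)/ma-def2-SVP (with p functions on hydrogen) in a conductor-like polarizable continuum model of acetonitrile that comes to 13.1 kcal/mol. A sceptic does not rest on one method alone, and asks a second one about the same geometries. That second evaluation returns a barrier in electronic energy above the complex of the two partners at ωB97M-V/def2-TZVP//B3LYP-D3(BJ)/ma-def2-SVP (with p functions on hydrogen) in a conductor-like polarizable continuum model of acetonitrile that comes to 17.7 kcal/mol.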